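`COC(=O)CC(C)(C)[CH:2]=[O+:7][BH3-:8]`

Notes on a small one, for when I come back to it. On the left, C2 is doubly bonded to O7 and carries one hydrogen. Its other neighbour is a carbon with two methyl groups and no hydrogen. From that carbon a methylene group runs on to the ester group, which puts two carbons between C2 and the ester's carbonyl carbon. O7 is bonded to C2 and to B8, with a formal plus charge on O7 and a formal minus charge on B8. B8 carries three hydrogens as drawn, and H8 is the name used here for the one of them that moves. The molecule has no ring. The named atoms are just four: C2, O7, B8 and H8.

Here is the step as drawn: `COC(=O)CC(C)(C)[CH:2]=[O+:7][BH3-:8]>>COC(=O)CC(C)(C)[CH2:2][O:7][BH2:8]`. The step drawn here, read from left to right, is a hydride shift from boron to carbon in the Lewis adduct of a borane and a carbonyl compound.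

Reading the two sides against each other: H8-C2 forms, B8-H8 breaks, and C2-O7 drops to a single bond. On the right, C2 carries two hydrogens, B8 carries two hydrogens, and the formal charges on O7 and B8 are gone. The chain from the two methyl groups through to the ester group is drawn alike on both sides, and the ester's own carbon-oxygen double bond stays as it is.

Conventions for these notes: the level is B3LYP-D3(BJ)/def2-SVP in the gas phase and the energies are given in electronic energy, unless something else is named; a barrier is counted from the minimum at the reactant end of the path. Bond orders are Wiberg bond orders in the IAO basis and charges are IAO charges.

Start with H8, the atom that has to pass from B8 to C2. At 2% of the stretch of the path in which the bonds change the electronic energy at B3LYP-D3(BJ)/def2-SVP in the gas phase is 16.4 kcal/mol above the minimum at the reactant end of the path, with H8-C2 at 2.11 Å (bond order 0.05), B8-H8 at 1.24 Å (0.89).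

Where does the transition state lie on the path? The transition state comes at 3% of the stretch of the path in which the bonds change. Judged by how far the bond changes have come at the transition state, 7% on average (under 40% early, over 60% late), the transition state is early; the per cent of the stretch says where it lies on the way, which is another measure.

And how high does it stand? The calculation gives a barrier in electronic energy above the minimum at the reactant end of the path at B3LYP-D3(BJ)/def2-SVP in the gas phase that comes to 16.3 kcal/mol. Beside it goes a barrier in electronic energy above the minimum at the reactant end of the path at ωB97M-V/def2-TZVP//B3LYP-D3(BJ)/def2-SVP in the gas phase that comes to 15.2 kcal/mol. The path runs in one stage.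

Now H8 once more: what do B8-H8 and H8-C2 look like at the middle of the stretch? At 50% of the stretch of the path in which the bonds change the electronic energy at B3LYP-D3(BJ)/def2-SVP in the gas phase is 2.0 kcal/mol below the minimum at the reactant end of the path, with H8-C2 at 1.22 Å (bond order 0.63), B8-H8 at 1.49 Å (0.27).

The point at 50% of that stretch is not the path's end: its energy stands 35.2 kcal/mol above the minimum at the product end of the path. For the step from end to end, the computed figure is a -37.2 kcal/mol reaction energy in electronic energy between the minima at the two ends of the path at B3LYP-D3(BJ)/def2-SVP in the gas phase.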